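Bond count on `FC(F)(F)[C:6]1=[CH:1][C@H:2](F)[O:3]1>>FC(F)(F)[C:6](/[CH:1]=[CH:2]\F)=[O:3]`: one bond has to break, O3-C2, and none forms. The drawing also moves the double bonds around: O3-C6 rises to a double bond, C1-C2 rises to a double bond, and C6-C1 drops to a single bond. On the left stands a four-membered ring with one oxygen in it. On the right stands an open-chain ketone. C2 carries the fluorine and C6 carries the trifluoromethyl group. The step drawn here, read from left to right, is a four-electron ring opening of a 2H-oxete.

As a synthetic chemist I want one figure for my notebook, and a saddle point offers several. How high is the pass? Does the figure move with the kind of energy I quote? From which point is it counted?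

The ground rules come before any figure: barriers are counted from the reactant at its lowest located minimum; unless something else is named they are given in electronic energy, in the gas phase, at ωB97M-V/def2-TZVP//B3LYP-D3(BJ)/def2-SVP. I begin with bare electronic energy, where the calculation finds a barrier in electronic energy above the reactant at its lowest located minimum at ωB97M-V/def2-TZVP//B3LYP-D3(BJ)/def2-SVP in the gas phase that comes to 32.3 kcal/mol. Vibration enters with zero-point energy, and the same saddle point then has a barrier in electronic energy with zero-point energy above the reactant at its lowest located minimum at ωB97M-V/def2-TZVP//B3LYP-D3(BJ)/def2-SVP in the gas phase that comes to 30.6 kcal/mol. Going from electronic energy to electronic energy with zero-point energy at B3LYP-D3(BJ)/def2-SVP in the gas phase lowers the barrier, counted from the reactant at its lowest located minimum, by 1.7 kcal/mol.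

Enthalpy is next on the way. The enthalpy of activation is the heat that has to go in, at constant pressure, to take a mole of the reactant to the saddle point. For this step my notebook gets a barrier in enthalpy above the reactant at its lowest located minimum at ωB97M-V/def2-TZVP//B3LYP-D3(BJ)/def2-SVP in the gas phase that comes to 30.7 kcal/mol. Going from electronic energy to enthalpy at B3LYP-D3(BJ)/def2-SVP in the gas phase lowers the barrier, counted from the reactant at its lowest located minimum, by 1.6 kcal/mol.

Free energy is the next entry, with a barrier in free energy (harmonic, 1 atm) above the reactant at its lowest located minimum at ωB97M-V/def2-TZVP//B3LYP-D3(BJ)/def2-SVP in the gas phase that comes to 30.4 kcal/mol. Going from electronic energy to free energy (harmonic, 1 atm) at B3LYP-D3(BJ)/def2-SVP in the gas phase lowers the barrier, counted from the reactant at its lowest located minimum, by 1.9 kcal/mol. A different treatment of the low modes leads to a barrier in free energy (low modes after Grimme, 1 atm) above the reactant at its lowest located minimum at ωB97M-V/def2-TZVP//B3LYP-D3(BJ)/def2-SVP in the gas phase that comes to 30.5 kcal/mol. The standard state comes at the end of this walk, where I note a barrier in free energy (harmonic, 1 M) above the reactant at its lowest located minimum at ωB97M-V/def2-TZVP//B3LYP-D3(BJ)/def2-SVP in the gas phase that comes to 30.4 kcal/mol and a barrier in free energy (low modes after Grimme, 1 M) above the reactant at its lowest located minimum at ωB97M-V/def2-TZVP//B3LYP-D3(BJ)/def2-SVP in the gas phase that comes to 30.5 kcal/mol.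

Now the starting point. This is one molecule, so separated partners play no part in the count. Every barrier so far starts from the reactant at its lowest located minimum. The minimum at the reactant end of the path is a starting point of its own, and from there the calculation reports a barrier in electronic energy above the minimum at the reactant end of the path at ωB97M-V/def2-TZVP//B3LYP-D3(BJ)/def2-SVP in the gas phase that comes to 32.3 kcal/mol.

That leaves the question of where the step leads, to the open ketone. The step has a reaction energy in electronic energy between the minima at the two ends of the path at ωB97M-V/def2-TZVP//B3LYP-D3(BJ)/def2-SVP in the gas phase that comes to -20.4 kcal/mol. It also has a reaction energy in electronic energy between the minima at the two ends of the path at B3LYP-D3(BJ)/def2-SVP in the gas phase that comes to -24.9 kcal/mol.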